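Which bonds change in the step `CC(=O)[C:4]#[N+:7][S-:6].CC/[CH:1]=[N:2]/C>>CC[C@@H:1]1[C:4](C(C)=O)=[N:7][S:6][N:2]1C`, where partner A is `CC(=O)[C:4]#[N+:7][S-:6]`, which bears C4, S6 and N7, and partner B is `CC/[CH:1]=[N:2]/C`, which bears C1 and N2, how far have they come at the transition state, and how high is the barrier?

The frontier orbitals of the two partners open the answer. Partner A has the HOMO of partner A at -6.5 eV at B3LYP-D3(BJ)/def2-SVP and the LUMO of partner A at -2.7 eV at B3LYP-D3(BJ)/def2-SVP. Partner B has the HOMO of partner B at -6.7 eV at B3LYP-D3(BJ)/def2-SVP and the LUMO of partner B at 0.0 eV at B3LYP-D3(BJ)/def2-SVP. Which pairing of a filled orbital with an empty one has the narrower gap? Here the gap from the HOMO of partner B to the LUMO of partner A at B3LYP-D3(BJ)/def2-SVP, 4.0 eV, is smaller than the gap from the HOMO of partner A to the LUMO of partner B at B3LYP-D3(BJ)/def2-SVP, 6.6 eV.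

As drawn, from left to right, this step is a 1,3-dipolar cycloaddition of a nitrile sulfide to an imine. This way round is one of two ways in which these two partners could add; calculation alone does not settle which way such partners take in an experiment.

Now the structures. C4 carries the acetyl group and is triply bonded to N7, which is bonded to S6. C1 carries the ethyl group and is doubly bonded to N2, which carries the methyl group. Two bonds form, C4-C1 and S6-N2. C4-N7 drops to a double bond and C1-N2 drops to a single bond. The product `CC[C@@H]1C(C(C)=O)=NSN1C` contains a five-membered ring.

How long are the new bonds at the saddle point? The optimised structure has 2.06 Å for C4-C1 and 2.72 Å for S6-N2 at the transition state. The ring closes with C4-C1 at 1.53 Å at the product end of the path and S6-N2 at 1.75 Å.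

How far has each bond come? The bond orders are of Wiberg's kind, in the IAO basis and the charges are IAO charges, at B3LYP-D3(BJ)/def2-SVP. The calculation has C4-C1 with a bond order of 0.36 at the transition state and S6-N2 with a bond order of 0.24. The two drawn multiple bonds stand as C4-N7 with a bond order of 2.01 and C1-N2 with a bond order of 1.60. C4-C1 stands at 37% of its change in bond order, and S6-N2 stands at 25% of its change in bond order. The two forming bonds have made 31% of their change in bond order on average. This is an early transition state. Along the path the bonds change in one stage.

Does charge pass between the partners at this point? The computed structure carries a net charge of 0.00 e on partner A at the transition state and a net charge of 0.00 e on partner B at the transition state.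

Energies come next, and unless the sentence names something else, read every energy as electronic energy at ωB97M-V/def2-TZVP on geometries from B3LYP-D3(BJ)/def2-SVP in the gas phase and every barrier as measured from the complex of the two partners. What does it cost to bend each partner into shape, and what do the bent partners give back? The 18.5 kcal/mol of electronic energy to distort partner A, the 8.6 kcal/mol of electronic energy to distort partner B and the electronic interaction energy of -19.2 kcal/mol between them add up to the barrier of 7.9 kcal/mol in electronic energy above the separated molecules at B3LYP-D3(BJ)/def2-SVP in the gas phase.

How high is the climb from the complex? The step has a 16.2 kcal/mol barrier at ωB97M-V/def2-TZVP//B3LYP-D3(BJ)/def2-SVP in the gas phase, in electronic energy, above the complex of the two partners. Where does the step end? The path closes with a -41.4 kcal/mol reaction energy at ωB97M-V/def2-TZVP//B3LYP-D3(BJ)/def2-SVP in the gas phase, in electronic energy, between the minima at the two ends of the path.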